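Reading the groups off the drawing, `N#CC[C:1]#[N+:3][CH-:2]/[CH:7]=[CH:4]\[CH3:5]>>N#CC/[CH:1]=[N:3]/[CH:2]=[CH:7]\[CH:4]=[CH2:5]`: a cyanomethyl group sits on the nitrile carbon C1, and the methyl carbon C5, which carries H5, sits on C4 at the vinyl end. As drawn, from left to right, this step is a [1,6] shift of hydrogen from a methyl group, cis to the dipole on the far carbon of the vinyl group, to the nitrile carbon of a C-vinyl nitrile ylide, giving a 2-azatriene.

Counting along the chain from C5 through C4, C7, C2 and N3 reaches C1 as the sixth atom. Left side: the ylide, a single molecule with a formal plus on N3 and a formal minus on C2, and with C1 triply bonded to N3 and carrying no hydrogen. Right side: a single uncharged molecule, with C1 carrying the former H5 and double-bonded to N3, and with a methylene end at C5. The new bond is H5-C1, and H5-C5 is lost. C5-C4 rises to a double bond, C7-C2 rises to a double bond, and C4-C7 drops to a single bond. Both formal charges are gone on the right.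

In this class one molecule becomes another; a single level serves throughout, B3LYP-D3(BJ)/def2-SVP in the gas phase, for geometries and harmonic frequencies too; for both reaction energies the reactant side's energy is taken off the product side's: a difference between the reactant and the product, each at its lowest located minimum; each species counts as an ideal gas at 1 atm, 298.15 K; what is called the entropy term is minus the temperature times the change of entropy: plus where entropy is lost, minus where it is gained. For this step the calculation gives a reaction energy of -23.2 kcal/mol in electronic energy and of -21.9 kcal/mol in free energy: its correction is +1.3 kcal/mol. By itself the entropy term is +0.9 kcal/mol: no molecule is gained or lost, so almost none of the free motion becomes vibration, or vibration free motion; beside the entropy term stands +0.4 kcal/mol of zero-point energy and thermal enthalpy. Whatever the class, over 17,607 computed steps in which one molecule becomes another, the largest with 26 non-hydrogen atoms, the corrections have +0.1 kcal/mol as their median, and four in five of them lie from -1.6 kcal/mol to +3.1 kcal/mol; where no class is known, the rule by the count of molecules adds nothing to the electronic reaction energy; keep a margin of 3.0 kcal/mol. Counting this class alone, 166 steps give a median correction of +2.2 kcal/mol, four in five between +1.3 kcal/mol and +3.2 kcal/mol; this step's own correction lies at the lower end of that range. The class's rule gives a further step's reaction energy in free energy as its electronic reaction energy plus 2.2 kcal/mol, and its margin is 1.0 kcal/mol, and at least four in five of the counted corrections lie that near the median; both margins are on the correction between the two kinds of energy, neither on the level's own error. On this step the rule by the count of molecules adds nothing: -23.2 kcal/mol against -21.9 kcal/mol computed, 1.3 kcal/mol apart, inside the count's margin of 3.0 kcal/mol. With the class known, -23.2 kcal/mol plus 2.2 kcal/mol comes to -21.0 kcal/mol, which leaves 0.9 kcal/mol to the computed -21.9 kcal/mol, inside the class's margin of 1.0 kcal/mol; here the class's rule comes nearer.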